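`O=C(Nc1c[c:4]([Br:3])c([OH:1])cc1O)C1(c2ccc3ccccc3c2)CCC1.[Cu:6]<-1(<-[n]2ccccc2-c2[n]1cccc2)[N:2]1CCCC1=[O:5]`

The organic partner is an aryl bromide: Br3 is bonded to C4 of a benzene ring that also carries hydroxyl groups and an amide nitrogen, and the amide ends in a cyclobutane ring holding a naphthyl group. The step reads as follows: `O=C(Nc1c[c:4]([Br:3])c([OH:1])cc1O)C1(c2ccc3ccccc3c2)CCC1.[Cu:6]<-1(<-[n]2ccccc2-c2[n]1cccc2)[N:2]1CCCC1=[O:5]>>[Cu:6]<-1([Br:3])([N:2]2CCCC2=[O:5])(<-[n]2ccccc2-c2cccc[n]21)[c:4]1cc(c(O)cc1[OH:1])NC(C1(CCC1)c1cc2ccccc2cc1)=O`. What happens here is the cleavage of an aryl-halogen bond at a neutral copper complex, an oxidative addition. The ligands on Cu6 at the start include bipyridine and a deprotonated pyrrolidinone. Bipyridine holds Cu6 through both ring nitrogens, the pyrrolidinone holds it through N2, and the carbonyl oxygen of that ring is O5. The origin of the energies and coordinates is a neural network potential named OrbMol v2. The hydroxyl group beside C4 carries H1. As drawn, Cu6-C4 and Cu6-Br3 form while C4-Br3 breaks. The two molecules lie together as one complex at the start, and the aryl halide is not yet bound to Cu6 at the start, and its approach is part of the climb. This is one step of the cycle, from a complex treated as already formed. In the end drawing, Cu6 holds C4, Br3, N2 and both bipyridine nitrogens. All three points were calculated as singlets.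

The drawing leaves several matters open. How far does C4-Br3 stretch before Cu6 holds both atoms? Does the contact between H1 and O5 last through the step? What does the climb cost, and where does the end lie against the start?

The shape comes first, beginning with the bond being cleaved. C4-Br3 is 1.89 Å in the reactant form, 2.28 Å at the transition state and 2.91 Å in the product form. Cu6-C4 is 2.02 Å in the transition structure and 1.90 Å in the product form, and Cu6-Br3 goes from 2.34 Å in the transition state to 2.30 Å in the product form. At the saddle point the angle C4-Cu6-Br3 is 63°, in the product form 87°, and at the saddle point the angle N2-Cu6-C4 is 98°, in the product form 85°. At the transition state Cu6-N2 is 1.99 Å, in the product form 1.89 Å. In the reactant form the distance H1···O5 is 1.6 Å, at the transition state 1.6 Å, in the product form 1.8 Å.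

The energies come next. OrbMol v2 was fitted to ωB97M-V/def2-TZVPD, and a small network taught at that level on like steps corrected its electronic energies. Zero-point energy is left out of the electronic energies. Barriers are counted from the first minimum, as gas-phase electronic energy, if nothing else is said. The path crosses a saddle point 32.8 kcal/mol above the start in electronic energy and carries a free energy barrier of 31.1 kcal/mol at 298 K and one atmosphere (low modes treated after Grimme). Just one starting conformer and arrangement of the partners was followed. The end lies 27.9 kcal/mol above the start in electronic energy, and in free energy at 298 K, the end minus the start is 26.0 kcal/mol. The correction enters the electronic energy only, and the thermal terms are the potential's own. The product form sits behind an activation barrier of 4.9 kcal/mol in electronic energy for the way back. One nitrogen of the chelating ligand is held only loosely by copper once this step has ended.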